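Before any energy is quoted, it pays to ask what the drawing alone tells us. The reactant is `N/N=C(\O)[CH2:3][C:9]#[N:7]`. The methylene carbon C3 carries the cyano group through C9, and C9 is triply bonded to the terminal nitrogen N7. On its other side C3 is joined to a carbon that bears a hydroxyl group and is doubly bonded to a nitrogen, which in turn holds an amino group. In the product, `N/N=C(\O)[CH2:3][N+:7]#[C-:9]`, that neighbouring fragment is drawn unchanged. What differs is the end by which the two-atom unit is attached: N7 now sits on C3 and has a formal positive charge, while C9 is terminal with a formal negative charge. So the bond C3-C9 breaks and the bond C3-N7 forms, in the same step.

How high is the saddle point for this turn of the two-atom unit, and where does the product minimum lie against the reactant minimum? An answer needs a convention: unless something else is named, an energy here is an electronic energy at B3LYP-D3(BJ)/def2-SVP in the gas phase, and a barrier is counted from the minimum at the reactant end of the path. On the geometries found there, the calculation gives a barrier of 64.9 kcal/mol in electronic energy above the minimum at the reactant end of the path at B3LYP-D3(BJ)/def2-SVP in the gas phase. For the other end of the path it finds a reaction energy of 21.3 kcal/mol in electronic energy between the minima at the two ends of the path at B3LYP-D3(BJ)/def2-SVP in the gas phase.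

What is left of these values when the same set of optimised structures is put to a different description? Start with the nearest name, the one written without the dispersion term. Here the step has a barrier of 65.3 kcal/mol in electronic energy above the minimum at the reactant end of the path at B3LYP/def2-SVP//B3LYP-D3(BJ)/def2-SVP in the gas phase, and going from B3LYP-D3(BJ)/def2-SVP to B3LYP/def2-SVP//B3LYP-D3(BJ)/def2-SVP, in electronic energy in the gas phase, moves the barrier, counted from the minimum at the reactant end of the path, by 0.4 kcal/mol, which counts as about the same. The product end comes out with a reaction energy of 21.6 kcal/mol in electronic energy between the minima at the two ends of the path at B3LYP/def2-SVP//B3LYP-D3(BJ)/def2-SVP in the gas phase.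

What does the next name in the row say? For the same step it yields a barrier of 60.5 kcal/mol in electronic energy above the minimum at the reactant end of the path at M06-2X/def2-TZVP//B3LYP-D3(BJ)/def2-SVP in the gas phase. Set against the starting value, going from B3LYP-D3(BJ)/def2-SVP to M06-2X/def2-TZVP//B3LYP-D3(BJ)/def2-SVP, in electronic energy in the gas phase, lowers the barrier, counted from the minimum at the reactant end of the path, by 4.4 kcal/mol. Between the two minima the calculation has a reaction energy of 21.2 kcal/mol in electronic energy between the minima at the two ends of the path at M06-2X/def2-TZVP//B3LYP-D3(BJ)/def2-SVP in the gas phase.

One name remains to be asked. It returns a barrier of 59.8 kcal/mol in electronic energy above the minimum at the reactant end of the path at ωB97M-V/def2-TZVP//B3LYP-D3(BJ)/def2-SVP in the gas phase, together with a reaction energy of 21.6 kcal/mol in electronic energy between the minima at the two ends of the path at ωB97M-V/def2-TZVP//B3LYP-D3(BJ)/def2-SVP in the gas phase. As for the distance from the starting value, going from B3LYP-D3(BJ)/def2-SVP to ωB97M-V/def2-TZVP//B3LYP-D3(BJ)/def2-SVP, in electronic energy in the gas phase, lowers the barrier, counted from the minimum at the reactant end of the path, by 5.2 kcal/mol.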